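`N#CC[C:4](=[CH2:7])[CH2:9][S:3][C:5]#[N:2]`

The methylene carbon C9 bears sulfur S3 of the thiocyanate group, whose carbon C5 is triply bonded to N2. C9 is joined to C4, and C4 carries a cyanomethyl group and a double bond to the methylene end C7. The step as drawn is `N#CC[C:4](=[CH2:7])[CH2:9][S:3][C:5]#[N:2]>>N#CC[C:4]([CH2:7][N:2]=[C:5]=[S:3])=[CH2:9]`. The step drawn here, read from left to right, is a [3,3]-sigmatropic rearrangement of an allylic cyanate or thiocyanate to an isocyanate or isothiocyanate. In the same step N2-C7 forms, S3-C9 breaks, C9-C4 and S3-C5 rise to double bonds, N2-C5 drops from a triple to a double bond and C4-C7 drops to a single bond. At the transition state the reacting atoms form a ring of six atoms.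

The forecaster reasoned that the alkene keeps its substitution across the step, so no bias should come from it. The driving force would lie in the heteroatom group, where a stronger carbon-nitrogen bond and a well-stabilised isothiocyanate would replace a weak carbon-sulfur bond and a nitrile. The forecaster concluded that the step should release energy. The forecaster thought the barrier should stay in check because the weak carbon-sulfur bond would break readily. It reasoned that the cyclic transition state would carry only a mild penalty.

The setting, unless another is named: electronic energy, ωB97M-V/def2-TZVP//B3LYP-D3(BJ)/def2-SVP, the gas phase, with a barrier measured from the reactant at its lowest located minimum. The calculation places the saddle point at a barrier of 27.6 kcal/mol above the reactant at its lowest located minimum, in electronic energy at ωB97M-V/def2-TZVP//B3LYP-D3(BJ)/def2-SVP in the gas phase. The blind forecast of 25.0 kcal/mol for the barrier in electronic energy above the reactant at its lowest located minimum at ωB97M-V/def2-TZVP//B3LYP-D3(BJ)/def2-SVP in the gas phase was 2.6 kcal/mol too low.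

The bare electronic energy is one kind of barrier among several. Next in line stands a barrier of 27.1 kcal/mol above the reactant at its lowest located minimum, in electronic energy with zero-point energy at ωB97M-V/def2-TZVP//B3LYP-D3(BJ)/def2-SVP in the gas phase. Enthalpy gives a barrier of 26.6 kcal/mol above the reactant at its lowest located minimum, in enthalpy at ωB97M-V/def2-TZVP//B3LYP-D3(BJ)/def2-SVP in the gas phase. The free energy of activation is the difference in Gibbs free energy between the saddle point and the reactant, the quantity that enters the rate constant of the step. The harmonic treatment gives a barrier of 28.2 kcal/mol above the reactant at its lowest located minimum, in free energy (harmonic, 1 atm) at ωB97M-V/def2-TZVP//B3LYP-D3(BJ)/def2-SVP in the gas phase. A change of standard state brings a barrier of 28.2 kcal/mol above the reactant at its lowest located minimum, in free energy (harmonic, 1 M) at ωB97M-V/def2-TZVP//B3LYP-D3(BJ)/def2-SVP in the gas phase. The treatment of the low modes brings a barrier of 27.7 kcal/mol above the reactant at its lowest located minimum, in free energy (low modes after Grimme, 1 atm) at ωB97M-V/def2-TZVP//B3LYP-D3(BJ)/def2-SVP in the gas phase. With both changes in place the calculation has a barrier of 27.7 kcal/mol above the reactant at its lowest located minimum, in free energy (low modes after Grimme, 1 M) at ωB97M-V/def2-TZVP//B3LYP-D3(BJ)/def2-SVP in the gas phase.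

Turning to the level of theory, level after level on the same structures (the saddle point and the minima on both sides, from B3LYP-D3(BJ)/def2-SVP), the barrier in electronic energy above the reactant at its lowest located minimum in the gas phase reads 19.4 kcal/mol at B3LYP-D3(BJ)/def2-SVP, 25.6 kcal/mol at M06-2X/6-31G(d), 26.6 kcal/mol at M06-2X/def2-TZVP, 27.7 kcal/mol at ωB97X-D/def2-TZVP and 27.6 kcal/mol at ωB97M-V/def2-TZVP. Counted as shifts, with B3LYP-D3(BJ)/def2-SVP as the reference, M06-2X/6-31G(d)//B3LYP-D3(BJ)/def2-SVP gives a barrier, counted from the reactant at its lowest located minimum, that is 6.2 kcal/mol higher, in electronic energy in the gas phase. In the same way, with B3LYP-D3(BJ)/def2-SVP as the reference, M06-2X/def2-TZVP//B3LYP-D3(BJ)/def2-SVP gives a barrier, counted from the reactant at its lowest located minimum, that is 7.2 kcal/mol higher, in electronic energy in the gas phase. Likewise, with B3LYP-D3(BJ)/def2-SVP as the reference, ωB97X-D/def2-TZVP//B3LYP-D3(BJ)/def2-SVP gives a barrier, counted from the reactant at its lowest located minimum, that is 8.3 kcal/mol higher, in electronic energy in the gas phase.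

Continuum media come last. The barrier, counted from the reactant at its lowest located minimum, moves by 0.4 kcal/mol on the way from the gas phase into a conductor-like polarizable continuum model of toluene, at B3LYP-D3(BJ)/def2-SVP, in electronic energy: the two values count as about the same. The barrier, counted from the reactant at its lowest located minimum, moves by 0.9 kcal/mol on the way from the gas phase into the SMD (solvation model based on density) continuum model of toluene, at B3LYP-D3(BJ)/def2-SVP, in electronic energy: the two values count as about the same. The barrier, counted from the reactant at its lowest located minimum, moves by 0.7 kcal/mol on the way from the gas phase into a conductor-like polarizable continuum model of acetonitrile, at B3LYP-D3(BJ)/def2-SVP, in electronic energy: the two values count as about the same. The barrier, counted from the reactant at its lowest located minimum, moves by 1.0 kcal/mol on the way from the gas phase into the SMD (solvation model based on density) continuum model of acetonitrile, at B3LYP-D3(BJ)/def2-SVP, in electronic energy: the two values count as about the same.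

The path ends at a reaction energy of -3.2 kcal/mol between the minima at the two ends of the path, in electronic energy at ωB97M-V/def2-TZVP//B3LYP-D3(BJ)/def2-SVP in the gas phase. The two species stand at a reaction energy of -3.3 kcal/mol between the reactant and the product, each at its lowest located minimum, in electronic energy at ωB97M-V/def2-TZVP//B3LYP-D3(BJ)/def2-SVP in the gas phase. The geometry's own level has a reaction energy of -11.1 kcal/mol between the minima at the two ends of the path, in electronic energy at B3LYP-D3(BJ)/def2-SVP in the gas phase. The blind forecast of -8.0 kcal/mol for the reaction energy in electronic energy between the reactant and the product, each at its lowest located minimum at ωB97M-V/def2-TZVP//B3LYP-D3(BJ)/def2-SVP in the gas phase was 4.7 kcal/mol too low.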